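`CC(=O)O[CH2:5][CH2:3][S@:8](C)=[O:1]`

Notes to self on the sulfoxide elimination. Bonds that change in this step: H5-O1 forms, H5-C5 breaks, C3-S8 breaks, S8-O1 drops to a single bond, and C5-C3 rises to a double bond. The whole reaction with labels is `CC(=O)O[CH2:5][CH2:3][S@:8](C)=[O:1]>>CC(=O)O[CH:5]=[CH2:3].C[S:8][OH:1]`.

Reading the reactant `CC(=O)O[CH2:5][CH2:3][S@:8](C)=[O:1]`: S8 carries a methyl group, the oxygen O1 and the methylene carbon C3. C3 is joined to C5, and C5 carries the acetate oxygen and H5. So O1, S8, C3, C5 and H5 form a chain within one molecule, and the hydrogen at one end of it can pass to the oxygen at the other end. What leaves is `C[S:8][OH:1]`, with the former H5 now on O1, and what stays is the vinyl acetate `C=COC(C)=O`.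

The saddle point and the minima on both sides were optimised once only; every other level is a single point on those geometries. For the convention of all energies below: the level is B3LYP-D3(BJ)/def2-SVP in the gas phase and the energies are given in electronic energy, unless something else is named; a barrier is counted from the reactant at its lowest located minimum.

Questions for these notes: how high is the barrier at the geometry's own level, and what does each of the other four levels do to that number?

Shifts before absolute values, taking the two levels with the geometry's own exchange-correlation part and then the two others. For the level with the Pople basis, going from B3LYP-D3(BJ)/def2-SVP to B3LYP/6-31G(d)//B3LYP-D3(BJ)/def2-SVP, in electronic energy in the gas phase, raises the barrier, counted from the reactant at its lowest located minimum, by 2.3 kcal/mol (this shift includes the effect of dropping the dispersion correction). Keeping everything but the basis set, going from B3LYP-D3(BJ)/def2-SVP to B3LYP-D3(BJ)/def2-TZVP//B3LYP-D3(BJ)/def2-SVP, in electronic energy in the gas phase, raises the barrier, counted from the reactant at its lowest located minimum, by 6.0 kcal/mol. Next, going from B3LYP-D3(BJ)/def2-SVP to ωB97X-D/6-311+G(d,p)//B3LYP-D3(BJ)/def2-SVP, in electronic energy in the gas phase, raises the barrier, counted from the reactant at its lowest located minimum, by 6.1 kcal/mol. For the remaining level, going from B3LYP-D3(BJ)/def2-SVP to ωB97X-D/def2-TZVP//B3LYP-D3(BJ)/def2-SVP, in electronic energy in the gas phase, raises the barrier, counted from the reactant at its lowest located minimum, by 10.9 kcal/mol.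

Now the barriers themselves, same order. The starting value for this elimination is a barrier of 27.3 kcal/mol in electronic energy above the reactant at its lowest located minimum at B3LYP-D3(BJ)/def2-SVP in the gas phase. The second entry is a barrier of 29.5 kcal/mol in electronic energy above the reactant at its lowest located minimum at B3LYP/6-31G(d)//B3LYP-D3(BJ)/def2-SVP in the gas phase. With the triple-zeta basis the calculation gives a barrier of 33.3 kcal/mol in electronic energy above the reactant at its lowest located minimum at B3LYP-D3(BJ)/def2-TZVP//B3LYP-D3(BJ)/def2-SVP in the gas phase. The fourth entry is a barrier of 33.4 kcal/mol in electronic energy above the reactant at its lowest located minimum at ωB97X-D/6-311+G(d,p)//B3LYP-D3(BJ)/def2-SVP in the gas phase. The fifth is a barrier of 38.1 kcal/mol in electronic energy above the reactant at its lowest located minimum at ωB97X-D/def2-TZVP//B3LYP-D3(BJ)/def2-SVP in the gas phase.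

Reaction energies, kept apart from the barriers; what does splitting one molecule into two cost at each level? The geometry's own level has an 11.1 kcal/mol reaction energy in electronic energy between the separate, relaxed molecules of the two sides at B3LYP-D3(BJ)/def2-SVP in the gas phase. Next comes an 8.4 kcal/mol reaction energy in electronic energy between the separate, relaxed molecules of the two sides at B3LYP/6-31G(d)//B3LYP-D3(BJ)/def2-SVP in the gas phase. Then I have a 16.7 kcal/mol reaction energy in electronic energy between the separate, relaxed molecules of the two sides at B3LYP-D3(BJ)/def2-TZVP//B3LYP-D3(BJ)/def2-SVP in the gas phase. After that stands a 9.8 kcal/mol reaction energy in electronic energy between the separate, relaxed molecules of the two sides at ωB97X-D/6-311+G(d,p)//B3LYP-D3(BJ)/def2-SVP in the gas phase. The final entry is a 17.6 kcal/mol reaction energy in electronic energy between the separate, relaxed molecules of the two sides at ωB97X-D/def2-TZVP//B3LYP-D3(BJ)/def2-SVP in the gas phase.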